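Which bonds change in this step, and how high is its barrier?

The reactant `CN(C)C(=O)[C:1]1=[C:5](C)[CH2:3][S:8](=O)(=O)[CH2:6]1` is a five-membered ring of four carbons and one sulfur. The sulfur S8 carries two doubly bonded oxygens, and its ring neighbours are the methylene carbons C3 and C6, each with two hydrogens. C3 is bonded to C5, which bears a methyl group. C6 is bonded to C1, which bears the dimethylamide group through that group's carbonyl carbon. C1 and C5 are joined by the one carbon-carbon double bond of the ring. The reaction as drawn is `CN(C)C(=O)[C:1]1=[C:5](C)[CH2:3][S:8](=O)(=O)[CH2:6]1>>CN(C)C(=O)[C:1]([C:5](C)=[CH2:3])=[CH2:6].O=[S:8]=O`. The step drawn here, read from left to right, is a cheletropic loss of sulfur dioxide from a 3-sulfolene to a diene.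

Two bonds break, C6-S8 and C3-S8, and the ring opens on both sides of the sulfur. In the carbon chain, C6-C1 rises to a double bond, C5-C3 rises to a double bond, and C1-C5 drops to a single bond. C3 and C6 are now the terminal methylene ends of the open chain `CN(C)C(=O)[C:1]([C:5](C)=[CH2:3])=[CH2:6]`, and S8 bears just its two oxygens in the separate molecule `O=S=O`.

Both barriers count from the reactant at its lowest located minimum, at B3LYP-D3(BJ)/def2-SVP, with geometries and harmonic frequencies of that level, as an ideal gas at 298.15 K and 1 atm; in this class one molecule passes through the saddle point. A free energy of activation holds more than the electronic barrier: the changes in zero-point energy and thermal enthalpy, and the entropy change times minus the temperature. For this step the calculation gives 20.6 kcal/mol in electronic energy and 18.2 kcal/mol in free energy: its correction is -2.4 kcal/mol. Taken alone the entropy term amounts to -0.7 kcal/mol; with one molecule, translation is kept and rotation nearly so, and what changes is vibration. In the 488 steps counted for this class the median correction is -2.6 kcal/mol, four in five from -3.3 kcal/mol to -1.8 kcal/mol; this step's correction lies inside that range. With 2.6 kcal/mol taken off, the electronic barrier met the barrier in free energy within 0.8 kcal/mol in at least four of five counted steps; the same serves for a further step of the class. What the median correction gives here, 18.0 kcal/mol, misses the computed 18.2 kcal/mol by 0.2 kcal/mol: inside the margin.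

How often such an estimate holds was counted on some computed cases of the class; for further cases it may hold less often.

With the geometries unchanged, a better level, ωB97M-V/def2-TZVP, gives this step an electronic barrier of 35.5 kcal/mol.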